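`[CoH:4]<-1(<-[C-]#[O+])(<-[C-]#[O+])(<-[P:3](C)(C)C)<-[CH2:5]=[CH:2]1CSc1c2c(CCCC2=O)c(s1)C(=O)OCC`

The organic partner is an allyl thioether whose sulfur carries a thiophene, itself fused to a cyclohexanone ring and bearing an ethyl ester, and its alkene is held side-on to Co4 through C2 and C5. The step reads `[CoH:4]<-1(<-[C-]#[O+])(<-[C-]#[O+])(<-[P:3](C)(C)C)<-[CH2:5]=[CH:2]1CSc1c2c(CCCC2=O)c(s1)C(=O)OCC>>[Co:4]([C@H:2]([CH3:5])CSc1c2c(CCCC2=O)c(s1)C(=O)OCC)(<-[C-]#[O+])(<-[C-]#[O+])<-[P:3](C)(C)C`. What happens here is a hydride shift from cobalt to the end carbon of a bound alkene. What else sits on the metal? H4 is bound to Co4 as a hydride, and in the starting complex Co4 carries trimethylphosphine and two carbon monoxide ligands. Both geometries and energies are those of a neural network potential named OrbMol v2; OrbMol v2 imitates ωB97M-V/def2-TZVPD, and a small network trained at this level on like steps corrected both geometries and energies. On Co4, P3 starts opposite H4, and at the end it stands beside H4. The alkene starts turned across the bond from Co4 to H4 and must line up on the way. In the drawn product, C2 is bound to Co4 as a secondary alkyl carbon, and C5 has become a methyl group.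

The forecaster saw the structures, the type of step, the method and a remark on the start, but no number. The forecaster reasoned that the metal began saturated, with H4 and P3 on the axis and the alkene and both carbonyls around the waist, and that reorganising this arrangement until C5 could reach H4 would cost back-donation and account for much of the barrier. It judged that the strongly donating phosphine made the hydride electron-rich and ready to migrate, yet also strengthened back-bonding to the alkene, which raised the barrier a little. It expected steric strain from placing C2 on the metal beside the bulky side chain, partly offset by the electron-withdrawing sulfur-bearing methylene, and it settled on a moderate barrier. The forecaster reasoned that the unsaturated secondary alkyl would regain some stability through an agostic contact from the new methyl group, or weakly through sulfur, while the lost alkene donation and the crowded branched alkyl left the step slightly uphill. It expected a saddle point resembling the agostic product, with the bond from Co4 to H4 stretched only modestly and the new bond from C5 to H4 already fairly short.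

What did the calculation find? Values are gas-phase electronic energy, measured from the starting minimum. The path passes through a saddle point 13.1 kcal/mol above the start. The barrier belongs to a single initial conformer. The forecast of 14.0 kcal/mol for the barrier came out 0.9 kcal/mol too high. Counted from the start, the final form is 7.0 kcal/mol higher, which leaves 6.1 kcal/mol for the reverse step. On end minus start the forecaster offered 3.0 kcal/mol, which is 4.0 kcal/mol too low.

Which bonds change? C5-H4 forms while Co4-H4 and Co4-C5 turn into an agostic contact. C5-H4 moves from 1.64 Å at the top to 1.15 Å at the finish. On C5-H4 in the transition structure the forecaster named 1.68 Å, which is 0.04 Å too long. Co4-H4 stands at 1.49 Å at the top, against 1.46 Å at the outset and 1.78 Å at the finish. The guess for Co4-H4 at the saddle point, 1.56 Å, turned out 0.07 Å too long. Co4-C5 goes from 2.03 Å through 2.09 Å at the top to 2.22 Å. It is not drawn, but at the end H4 and C5 are still held by Co4, an agostic contact. What becomes of the alkene and its hold on the metal? At the outset C2-C5 is 1.40 Å, at the top 1.40 Å, at the finish 1.51 Å, and at the top Co4-C2 is 2.07 Å, at the finish 1.97 Å. What angles frame the moving hydrogen? The angle C2-Co4-H4 measures 88° at the top, and the angle Co4-H4-C5 measures 84° at the top.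

Four limits belong in a full answer. All three points were calculated as singlets. The electronic energies hold no zero-point energy, and a hydrogen moves in this step. Only this one step of the cycle was computed. Forms with the ligands rearranged were not computed, and no other reactive group of the molecule was tried.

The calculation did not choose which carbon ends on cobalt; the drawing set it.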